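A: Read `COC(=O)[C:3](/[CH:9]=[N:1]/c1cccc(OC)c1)=[N+:4]=[N-:2]>>COC(=O)[c:3]1[cH:9][n:1](-c2cccc(OC)c2)[n:2][n:4]1` from left to right: N1-N2 has to form, and no bond has to break.

B: What else changes along the chain?

A: N1-C9 and C3-N4 drop to single bonds, and C9-C3 gains double-bond character. C3 carries the ester group, N1 carries the aryl ring with its methoxy group, and N4 bears the formal positive charge, with the negative one on N2. N1 and N2 are the two ends of the chain N2, N4, C3, C9, N1, so a five-membered ring closes.

B: As drawn, from left to right, this step is a ring closure of an alpha-diazoimine to a 1,2,3-triazole.

A: The saddle point and the minima on both sides were optimised at B3LYP-D3(BJ)/def2-SVP, and every other level is a single point on those structures.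

B: Then two questions are open. How high is the barrier at each level, and how far apart do the levels stand for this one step?

A: Energies need a footing. What follows is electronic energy at B3LYP-D3(BJ)/def2-SVP in the gas phase wherever nothing else is named, with each barrier counted from the reactant at its lowest located minimum. For this step the calculation gives a 6.9 kcal/mol barrier in electronic energy above the reactant at its lowest located minimum at B3LYP-D3(BJ)/def2-SVP in the gas phase.

B: And on the same basis set, with PBE0-D3(BJ)/def2-SVP?

A: The single point there returns a 7.3 kcal/mol barrier in electronic energy above the reactant at its lowest located minimum at PBE0-D3(BJ)/def2-SVP//B3LYP-D3(BJ)/def2-SVP in the gas phase.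

B: Which level comes next on that basis set?

A: The saddle point then carries an 8.7 kcal/mol barrier in electronic energy above the reactant at its lowest located minimum at ωB97X-D/def2-SVP//B3LYP-D3(BJ)/def2-SVP in the gas phase.

B: Now the same name with another basis set, ωB97X-D/6-311+G(d,p)?

A: There the step has a 9.4 kcal/mol barrier in electronic energy above the reactant at its lowest located minimum at ωB97X-D/6-311+G(d,p)//B3LYP-D3(BJ)/def2-SVP in the gas phase.

B: And M06-2X/6-311+G(d,p), on that basis set?

A: That single point yields an 11.5 kcal/mol barrier in electronic energy above the reactant at its lowest located minimum at M06-2X/6-311+G(d,p)//B3LYP-D3(BJ)/def2-SVP in the gas phase.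

B: One level remains, ωB97M-V/def2-TZVP.

A: The step there comes out with a 9.6 kcal/mol barrier in electronic energy above the reactant at its lowest located minimum at ωB97M-V/def2-TZVP//B3LYP-D3(BJ)/def2-SVP in the gas phase.

B: Now the other end of the path, the product against the reactant, in the same order of levels.

A: The calculation starts from a reaction energy of -14.8 kcal/mol in electronic energy between the separate, relaxed molecules of the two sides at B3LYP-D3(BJ)/def2-SVP in the gas phase. Next comes a reaction energy of -20.2 kcal/mol in electronic energy between the separate, relaxed molecules of the two sides at PBE0-D3(BJ)/def2-SVP//B3LYP-D3(BJ)/def2-SVP in the gas phase. Then comes a reaction energy of -20.4 kcal/mol in electronic energy between the separate, relaxed molecules of the two sides at ωB97X-D/def2-SVP//B3LYP-D3(BJ)/def2-SVP in the gas phase. After that stands a reaction energy of -18.3 kcal/mol in electronic energy between the separate, relaxed molecules of the two sides at ωB97X-D/6-311+G(d,p)//B3LYP-D3(BJ)/def2-SVP in the gas phase. The remaining two single points give a reaction energy of -16.7 kcal/mol in electronic energy between the separate, relaxed molecules of the two sides at M06-2X/6-311+G(d,p)//B3LYP-D3(BJ)/def2-SVP in the gas phase and a reaction energy of -19.2 kcal/mol in electronic energy between the separate, relaxed molecules of the two sides at ωB97M-V/def2-TZVP//B3LYP-D3(BJ)/def2-SVP in the gas phase.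

B: Back to the barrier. Set against the level of the geometry, how far off is each single point?

A: Take them in the same order. Going from B3LYP-D3(BJ)/def2-SVP to PBE0-D3(BJ)/def2-SVP//B3LYP-D3(BJ)/def2-SVP, in electronic energy in the gas phase, moves the barrier, counted from the reactant at its lowest located minimum, by 0.4 kcal/mol, which counts as about the same.

B: And the next one on that basis set?

A: Going from B3LYP-D3(BJ)/def2-SVP to ωB97X-D/def2-SVP//B3LYP-D3(BJ)/def2-SVP, in electronic energy in the gas phase, raises the barrier, counted from the reactant at its lowest located minimum, by 1.8 kcal/mol.

B: With the other basis set?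

A: Going from B3LYP-D3(BJ)/def2-SVP to ωB97X-D/6-311+G(d,p)//B3LYP-D3(BJ)/def2-SVP, in electronic energy in the gas phase, raises the barrier, counted from the reactant at its lowest located minimum, by 2.5 kcal/mol. On that same basis set, going from B3LYP-D3(BJ)/def2-SVP to M06-2X/6-311+G(d,p)//B3LYP-D3(BJ)/def2-SVP, in electronic energy in the gas phase, raises the barrier, counted from the reactant at its lowest located minimum, by 4.5 kcal/mol.

B: And the level that remains?

A: Going from B3LYP-D3(BJ)/def2-SVP to ωB97M-V/def2-TZVP//B3LYP-D3(BJ)/def2-SVP, in electronic energy in the gas phase, raises the barrier, counted from the reactant at its lowest located minimum, by 2.7 kcal/mol.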